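How far along its path does the saddle point of this step lie, and does that go with the rest of its class?

Take the structures and read off what sits on the reacting atoms: `C[C:7](=[O:9])[N:3](c1cccnc1)[SiH3:6]>>C/[C:7]([O:9][SiH3:6])=[N:3]\c1cccnc1`. The reactant is `C[C:7](=[O:9])[N:3]([SiH3:6])c1cccnc1`. Its nitrogen, N3, carries three groups: the silyl group through Si6, a pyridine ring through a ring carbon, and the acetyl group through C7. Si6 carries three hydrogens, and N3 is its only other neighbour. C7 carries a methyl group, the doubly bonded oxygen O9, and N3. In the reactant O9 is bonded to C7 alone. In the pyridine ring, one ring carbon stands between the point of attachment and the ring nitrogen, so that ring nitrogen is no neighbour of N3. The product is `C/[C:7](=[N:3]\c1cccnc1)[O:9][SiH3:6]`. There O9 carries Si6 and C7, and N3 carries the pyridine ring and C7, to which it is doubly bonded. The methyl group stays on C7 and the ring stays on N3. Both structures are neutral as drawn, with no formal charge on any atom, and one molecule goes in and one comes out.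

The step drawn here, read from left to right, is a 1,3-shift of a silyl group from nitrogen to oxygen.

Now go through the bonds one at a time, with the two drawings side by side. Si6-N3 breaks. Si6-O9 forms. N3-C7 rises to a double bond. C7-O9 drops to a single bond. Of these four changes, one is a bond that forms and one is a bond that breaks. The other two belong to pairs of atoms that stay bonded and change only their bond order. N3 and O9 both sit on C7, so Si6 moves between two atoms that share a neighbour. The rest of the drawing stays as it is: the methyl group, the pyridine ring and the three hydrogens on Si6 keep all their bonds. Your question therefore comes down to the pair Si6-O9 and Si6-N3. At the saddle point, how far has the new bond come, how far has the old one gone, and where does that place this step among others of its kind?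

Counted from the minimum at the reactant end of the path, the energies are electronic, at B3LYP-D3(BJ)/def2-SVP in the gas phase; how far a bond has come is measured by the share made of its change in Wiberg bond order from end to end of the path. 12.0 kcal/mol is the barrier, +2.1 kcal/mol the reaction energy. The saddle point in numbers: Si6-O9 1.94 Å (bond order 0.45) and Si6-N3 2.04 Å (bond order 0.46). On the mean the two forming and breaking bonds have come 52% of their way at the saddle point; the 90 steps of its class computed alike show a median of 50%, eight of ten between 47% and 55%: this step lies inside that span. Halved at the median of their reaction energies, +4.7 kcal/mol, these steps show a median of 49% at the saddle points of the less uphill half and of 52% in the other half: in this class the bonds have come less far at the saddle points of the less uphill steps; this step is of the less uphill half. Its class beside two others computed alike, in the order of their median reaction energies; each gives that median and the median of how far the bonds have come at the saddle points: a 1,5-electrocyclisation of a C-vinyl nitrile ylide, 66 steps: -42.9 kcal/mol, 25%; an uncatalysed four-centre hydrosilylation of an imine, 44 steps: -28.9 kcal/mol, 46%; this step's class, 90 steps: +4.7 kcal/mol, 50%. A next step of this step's class has 5 points to allow for around the class's median: eight of ten or more of its steps keep within that; less far the less uphill that next step is.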